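`O=C1CC[N+:9](=[CH2:3])[N-:5]1.FC(F)(F)[C:1]#[CH:2]>>O=C1CC[N:9]2[CH2:3][C:1](C(F)(F)F)=[CH:2][N:5]12`

`O=C1CC[N+:9](=[CH2:3])[N-:5]1.c1csc([C:1]#[CH:2])c1>>O=C1CC[N:9]2[CH2:3][C:1](c3cccs3)=[CH:2][N:5]12`

Taken from left to right as drawn, each of the two reactions is a 1,3-dipolar cycloaddition of an azomethine imine to an alkyne.

The single change between the two structures is the group on C1: the trifluoromethyl member carries a trifluoromethyl group there, the 2-thienyl member a 2-thienyl group, joined through the ring carbon next to sulfur. On the left-hand side of each reaction stand two molecules. One is the azomethine imine, common to both members: a five-membered ring with a carbonyl group and two adjacent nitrogen atoms, where N5 bears the negative charge and is bonded to the carbonyl carbon, and N9 bears the positive charge and a double bond to the outer methylene carbon C3. The other is a terminal alkyne with the triple bond C1-C2 and its hydrogen on C2. On the right-hand side stands one uncharged molecule, with two five-membered rings fused along the nitrogen-nitrogen bond. The right-hand side has two bonds that the left-hand side lacks: C3-C1 forms and N5-C2 forms. C3-N9 drops to a single bond, and C1-C2 stands as a double bond. No pair of atoms bonded on the left is parted on the right. The group sits directly on C1 on both sides, on an atom whose bonds change: an alkyne carbon on the left, and on the right a ring carbon bonded to C3 and C2.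

A reaction energy is, for both members, the difference between the separate, relaxed molecules of the two sides, left-hand side subtracted from right-hand side; the structures of reactants and products were optimised once, at B3LYP-D3(BJ)/def2-SVP, and both levels use them; what is compared throughout is the electronic reaction energy in the gas phase; two reaction energies within 1.0 kcal/mol of each other are too close to call; otherwise the more negative one is named as the lower.

The trifluoromethyl member has a reaction energy of -62.5 kcal/mol at B3LYP/def2-SVP, the 2-thienyl member one of -55.4 kcal/mol; the two differ by 7.1 kcal/mol, with the trifluoromethyl member the lower.

Taken at B3LYP-D3(BJ)/def2-SVP, the reaction energy is -68.7 kcal/mol in the trifluoromethyl member's case and -62.6 kcal/mol in the 2-thienyl member's; the difference comes to 6.1 kcal/mol, and the lower value belongs to the trifluoromethyl member.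

Subtracting the trifluoromethyl member's reaction energy from the 2-thienyl member's gives the energy of a formal exchange: the 2-thienyl member's reaction forwards, the trifluoromethyl member's backwards.

The shifts from B3LYP/def2-SVP to B3LYP-D3(BJ)/def2-SVP are -6.2 kcal/mol (the trifluoromethyl member) and -7.2 kcal/mol (the 2-thienyl member); the difference reads +7.1 kcal/mol at B3LYP/def2-SVP and +6.1 kcal/mol at B3LYP-D3(BJ)/def2-SVP and so changes by 1.0 kcal/mol.

For 263 counted pairs from 257 reactions of the class, the median shift of a reaction energy is 7.6 kcal/mol in size, the median change of a difference 0.6 kcal/mol; eight in ten differences change by 0.9 kcal/mol or less; ranking is possible at B3LYP/def2-SVP for 214 pairs: at B3LYP-D3(BJ)/def2-SVP the ranking comes out the same in 193, opposite in none, too close to call in 21; this pair is one of the pairs counted for the class.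

If a pair is a new one of this class, estimate the difference at B3LYP-D3(BJ)/def2-SVP by the one at B3LYP/def2-SVP; eight times out of ten the two lie within 0.9 kcal/mol; the lower member stays the lower in 193 of 214 pairs that can be ranked; a difference changes by 0.6 kcal/mol in the median, a reaction energy on its own shifts by 7.6 kcal/mol: at least twice as much; agreement between the two settings is counted; the accuracy of either level is a separate matter.

In this pair the difference changes by 1.0 kcal/mol, outside the rule's 0.9 kcal/mol; the ranking is the same both times: the trifluoromethyl member lies lower at B3LYP/def2-SVP and at B3LYP-D3(BJ)/def2-SVP.

How often such an estimate holds was counted on some computed cases of the class; for further cases it may hold less often.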